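I start with the drawing: `CC(=O)c1ccc(/[CH:2]=[CH:5]\[CH2:7][N:1]=[N+:9]=[N-:6])cc1>>CC(=O)c1ccc([C@H:2]([CH:5]=[CH2:7])[N:6]=[N+:9]=[N-:1])cc1`. C2 carries the aryl ring, and the ring bears an acetyl group para to that attachment. C5 carries a hydrogen and links C2 to C7. C7 is a methylene carbon bonded to N1, the near end of the azide chain N1, N9, N6. N6 is the far end of that chain.

The step drawn here, read from left to right, is a [3,3]-sigmatropic shift of an allylic azide (Winstein rearrangement).

What has to change? N6-C2 forms. N1-C7 breaks. C5-C2 drops to a single bond, and C7-C5 rises to a double bond. N1-N9 and N9-N6 are drawn double on both sides. Is there an intermediate on the way, or a single passage? The path runs in one stage.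

Now the saddle point, which has a single imaginary frequency of 295i cm-1. How long are the two reacting bonds there? I begin with the ends: the reactant has N1-C7 measuring 1.48 Å at the reactant end of the path, and the product has N6-C2 measuring 1.49 Å at the product end of the path. Between them, the optimised structure shows 2.15 Å for N6-C2 and 2.17 Å for N1-C7 at the transition state.

Length is one measure, and bond order is another. Charges are IAO charges and bond orders are Wiberg bond orders in the IAO basis, at B3LYP-D3(BJ)/def2-SVP. The saddle point has N6-C2 with a bond order of 0.33 at the transition state and N1-C7 with a bond order of 0.32. How far has each come from its own starting value? N6-C2 stands at 35% of its change in bond order, while N1-C7 stands at 67% of its change in bond order. I can now state the sequence: along the path N6-C2 lags behind N1-C7. Where does that put the saddle point between the two ends? The two forming and breaking bonds have made 51% of their change in bond order on average at the transition state, and this is a central transition state.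

What happens to the charge on the two atoms of the new bond? N6 goes from a charge of -0.19 e on N6 at the reactant end of the path to a charge of -0.32 e on N6 at the transition state. C2 goes from a charge of -0.14 e on C2 at the reactant end of the path to a charge of -0.03 e on C2 at the transition state.

Only the energy is left. The level here is ωB97M-V/def2-TZVP//B3LYP-D3(BJ)/def2-SVP in the gas phase and the kind of energy electronic energy, save where another is named; a barrier is measured from the minimum at the reactant end of the path. How high is the climb? The calculation gives a barrier of 28.4 kcal/mol in electronic energy above the minimum at the reactant end of the path at ωB97M-V/def2-TZVP//B3LYP-D3(BJ)/def2-SVP in the gas phase. And where does the step end? The path closes with a reaction energy in electronic energy between the minima at the two ends of the path at ωB97M-V/def2-TZVP//B3LYP-D3(BJ)/def2-SVP in the gas phase that comes to 1.8 kcal/mol.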